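The ring in which the bonds change at the transition state has six atoms, and the two partners of the reaction `F[C:2](=[CH2:9])[CH:4]=[O:3].C1CO[CH:5]=[CH:6]C1>>F[C:2]1=[CH:4][O:3][C@H:6]2CCCO[C@H:5]2[CH2:9]1` supply them. Four of the six come from the open-chain partner `[CH2:9]=[C:2](F)[CH:4]=[O:3]`: the chain C9, C2, C4, O3, with the fluorine on C2. As drawn, C9-C2 and C4-O3 are double bonds, and C2-C4 is the single bond that joins them. The other two atoms come from the ring partner `[CH:6]1=[CH:5]OCCC1`: C5 and C6, the carbons of its one double bond. C5 is bonded to the ring oxygen, and C6 is bonded to a methylene group of the ring. The three methylene groups of this partner carry no label and keep their bonds as drawn.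

C9 and O3 are the two ends of the chain, and C5 and C6 are the two ends of the double bond, so closing a ring takes two new bonds. The product `F[C:2]1=[CH:4][O:3][C@H:6]2CCCO[C@H:5]2[CH2:9]1` shows which end goes to which: the new bond C9-C5 forms at the carbon that holds the ring oxygen, and the new bond O3-C6 forms at its neighbour. In the same step, C9-C2 drops to a single bond, C4-O3 drops to a single bond, and C5-C6 drops to a single bond. C2-C4 rises to a double bond, the one double bond of the new ring. No bond breaks. The product has two six-membered rings that share C5-C6, and the carbons C5 and C6 each bear one oxygen. The transition state is endo. How high is the barrier to this change?

Energies are electronic, at B3LYP-D3(BJ)/def2-SVP; the barrier is counted from the complex of the two partners; each number in a solvent rests on single points at the gas-phase geometries and is set against the gas phase; 0.5 kcal/mol or less counts as about the same. The calculation finds for this step a barrier of 28.8 kcal/mol in the gas phase. The conductor-like model lowers the barrier by 0.5 kcal/mol in acetonitrile and lowers it by 0.3 kcal/mol in toluene: both count as about the same as in the gas phase. C2 keeps its fluorine in the product, and C4 keeps its hydrogen. SMD lowers the barrier by 0.5 kcal/mol in acetonitrile and lowers it by 0.2 kcal/mol in toluene: both count as about the same as in the gas phase. C9 is a methylene group in both the open-chain partner and the product. The conductor-like model and SMD lie within 0.5 kcal/mol of each other in the barrier, for each solvent. The charges are IAO charges. As drawn, the labelled atoms are C9, C2, C4 and O3 of the open-chain partner and C5 and C6 of the ring partner, and at them C9-C5 and O3-C6 form, C2-C4 rises to a double bond, and C9-C2, C4-O3 and C5-C6 drop to single bonds. Signs aside, the labelled atoms bear 0.25 e less charge at the transition state than at the reactant end of the path. In every 100 steps computed alike whose labelled atoms bear over 0.10 e less charge, signs aside, at the transition state, acetonitrile in the conductor-like model lowers the barrier in 31, raises it in 33 and leaves it about the same in 36: this step belongs to the 36 with about the same barrier; in SMD acetonitrile leaves this step's barrier about the same.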